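The groups on and next to the reacting atoms can be read from the step as drawn, `O=[c:2]1[o:3][n:6][c:1](-[c:7]2ccc(Cl)s2)[o:9]1>>O=[C:2]=[O:3].Clc1cc[c:7]([N:6]=[C:1]=[O:9])s1`. As drawn, from left to right, this step is a loss of carbon dioxide from a dioxazolone to an isocyanate (the Lossen type). The reactant holds two rings. One is a five-membered ring that runs from C2 through O3, N6, C1 and O9 back to C2, so it contains two oxygens, one nitrogen and two carbons. The other is a five-membered thiophene ring, joined to C1 through its carbon C7. C7 is bonded to the thiophene sulfur, and a chlorine stands on the other ring carbon bonded to that sulfur, so the chlorine is attached to none of the labelled atoms. C2 carries a carbonyl oxygen outside the ring, and its two ring neighbours are O3 and O9. N6 carries no substituent: its neighbours are O3 and C1. The thiophene ring is therefore the one group on C1 beyond the ring atoms N6 and O9.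

Three bonds are marked to break. C7-C1 breaks, N6-O3 breaks and C2-O9 breaks, and the five-membered ring of the reactant opens. One new bond appears: C7-N6 forms, so C7 passes from C1 to N6. C1-O9 rises to a double bond, and O3-C2 rises to a double bond. The thiophene ring stays intact as drawn, with its chlorine and sulfur in place. The new molecules are carbon dioxide, built from C2, O3 and the carbonyl oxygen, and an isocyanate, in which N6 bears the chlorothiophene ring and C1 bears N6 and a terminal O9.

On geometries from B3LYP-D3(BJ)/def2-SVP throughout: electronic energies in the gas phase, with barriers from the reactant at its lowest located minimum. At B3LYP/def2-SVP this step's barrier is 41.0 kcal/mol, at B3LYP-D3(BJ)/def2-SVP 40.6 kcal/mol: a move by -0.4 kcal/mol. Eight of ten of the 132 steps of its class computed alike show a move between -0.5 kcal/mol and -0.1 kcal/mol, with a median of -0.3 kcal/mol: this step lies inside that span. For a next step of this class computed alike: add the class's median to the barrier at B3LYP/def2-SVP and allow for 0.2 kcal/mol: so near the sum came to the barrier at B3LYP-D3(BJ)/def2-SVP in eight of ten or more of these steps. This step's own sum, 40.7 kcal/mol, misses its barrier at B3LYP-D3(BJ)/def2-SVP by 0.1 kcal/mol: within the allowance.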